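Faced with `C[CH:9]=O.C=[C:7](C)[C:2](=O)O>>C=[C:7](C)[C:9](C)=O.O=[CH:2]O`, the forecaster reasoned that two sigma bonds would swap partners in a single four-center exchange. Partner A is `C[CH:9]=O`, which bears H9 and C9, and partner B is `C=[C:7](C)[C:2](=O)O`, which bears C2 and C7. Partner A carries H9 on its carbonyl carbon C9, next to a methyl group. Partner B joins its alkene carbon C7, which also bears a methyl group, to the carboxyl carbon C2. The products are `C=[C:7](C)[C:9](C)=O`, where C7 is bonded to C9, and `O=[CH:2]O`, where the former H9 is bonded to C2. Two bonds break, C9-H9 and C2-C7, and two form, C2-H9 and C7-C9. C9 keeps its methyl group and its oxygen, and C2 keeps both of its oxygens. The reacting atoms C9, H9, C2 and C7 form a ring of four atoms at the transition state.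

The forecaster judged that nothing here was polar enough to allow a stepwise route. It reasoned that no lone pair would push out a leaving group and that no base would pull off an acidic proton. The forecaster thought the hydrogen on C9 was not acidic, and it thought the C2-C7 bond was strong and unpolarized. It argued that a concerted swap of this kind would be symmetry-disfavored. The forecaster expected the cost of stretching a carbon-carbon bond and a carbon-hydrogen bond at once to fix the height of the barrier. The carbonyl oxygen on C2 and the methyl on C7 might stabilize some partial charge, but the forecaster judged that this would leave the essential character of the step untouched. The forecaster reasoned that the exchange would be close to neutral in energy, with a bond to hydrogen and a carbon-carbon bond traded for another of each. It argued that some gain might come from conjugating the ketone with the alkene. A roughly thermoneutral exchange of this type should have its transition state near the midpoint. The forecaster concluded that H9 would stand slightly closer to C2 than to C9 and that the transition state would be central.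

The calculation now takes over. Energies are given in electronic energy at M06-2X/def2-TZVP//B3LYP-D3(BJ)/def2-SVP in the gas phase, unless something else is named, and a barrier is counted from the complex of the two partners. The first figure for the climb is a barrier of 83.2 kcal/mol in electronic energy above the separated molecules at B3LYP-D3(BJ)/def2-SVP in the gas phase. The calculation then yields a barrier of 92.4 kcal/mol in electronic energy above the complex of the two partners at M06-2X/def2-TZVP//B3LYP-D3(BJ)/def2-SVP in the gas phase. The blind forecast of 75.0 kcal/mol for the barrier in electronic energy above the complex of the two partners at M06-2X/def2-TZVP//B3LYP-D3(BJ)/def2-SVP in the gas phase came out 17.4 kcal/mol too low. For the step as a whole, the energy balance is a reaction energy in electronic energy between the minima at the two ends of the path at M06-2X/def2-TZVP//B3LYP-D3(BJ)/def2-SVP in the gas phase that comes to -6.9 kcal/mol. Next come the partners themselves: the electronic distortion energy of partner B at B3LYP-D3(BJ)/def2-SVP in the gas phase, 51.4 kcal/mol, is larger than that of partner A, 36.8 kcal/mol. Set against these stands an electronic interaction energy of -5.1 kcal/mol between the two distorted partners at the transition state at B3LYP-D3(BJ)/def2-SVP in the gas phase.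

The geometry of the ring is the next matter. The bond that H9 leaves runs from C9-H9 at 1.12 Å at the reactant end of the path to C9-H9 at 1.42 Å at the transition state. The forecast of 1.45 Å for C9-H9 came out 0.03 Å too long, which counts as a hit. The bond that H9 enters shows C2-H9 at 1.11 Å at the product end of the path and C2-H9 at 1.26 Å at the transition state. The forecast of 1.35 Å for C2-H9 came out 0.09 Å too long, which counts as a hit. The carbon-carbon bond of partner B runs from C2-C7 at 1.49 Å at the reactant end of the path to C2-C7 at 1.82 Å at the transition state. The new carbon-carbon bond has C7-C9 at 1.99 Å and C7-C9 at 1.50 Å at the product end of the path.

How far each bond has come is the next question. Charges are IAO charges and bond orders are Wiberg bond orders in the IAO basis, at B3LYP-D3(BJ)/def2-SVP. The bond order of C2-H9 at the transition state, 0.52, is larger than that of C7-C9, 0.39, and the bond order of C9-H9 at the transition state, 0.33, is smaller than that of C2-C7, 0.55. C9-H9 has made 64% of its change in bond order at the transition state, and C2-H9 has made 58% of its change in bond order. C2-C7 has made 46% of its change in bond order, and C7-C9 has made 39% of its change in bond order. At the transition state, C2-H9 is further along than C7-C9, and C9-H9 is further along than C7-C9 at the transition state. The four bonds of the ring have a synchronicity of 0.88 at the transition state. On average the four forming and breaking bonds stand at 51% of their change in bond order at the transition state. The blind forecast that the transition state would be central holds: the transition state is central.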